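What bonds change in the step `[C-:3]#[O+:5].CO[C:6](=O)[NH:9]O>>CO[C:6](=O)[C:3](=[O:5])[NH:9]O`, and how high is its barrier? As drawn, the reacting carbon C3 of carbon monoxide carries a formal negative charge and is triple-bonded to O5, which carries a formal positive charge; in the carbamate partner, the carbonyl carbon C6 bears a methoxy group and a carbonyl oxygen, and its neighbour N9 bears a hydrogen and a hydroxy group. In this step, as in every member of its class, a carbon-carbon bond forms, a carbon-nitrogen bond forms, a carbon-nitrogen bond breaks and a carbon-oxygen triple bond becomes a double bond; the members are steps that start from two molecules, all from a public data set and recomputed here. For the class it counts which bonds change and which of them share an atom, nothing else in the molecules; no member has more than 10 non-hydrogen atoms. The step joins two molecules into one product: two bonds form and one breaks. N9-C6, the carbamate's bond between carbonyl carbon and nitrogen, breaks. C3-C6 forms and N9-C3 forms, which places C3 between the two atoms that were bonded in the reactant. C3-O5 becomes a double bond, and the formal charges of carbon monoxide are gone. At the saddle point three of the four labelled atoms form a ring, and the fourth lies outside it. New in the product are two carbonyl groups side by side: C6, now bonded to C3, is the carbonyl carbon of a methyl ester, and C3 with O5 and N9 makes up a hydroxamic acid group. On geometries from B3LYP-D3(BJ)/def2-SVP throughout: electronic energies in the gas phase, with barriers from the separated molecules. The barrier of this step: 58.1 kcal/mol at B3LYP-D3(BJ)/def2-SVP; 67.0 kcal/mol at ωB97M-V/def2-TZVP; the move, +8.9 kcal/mol. In its class, 68 steps computed alike, the same change comes to +8.7 kcal/mol in the median and to between +6.4 kcal/mol and +11.5 kcal/mol in eight of ten: this step lies inside that span. For a next step computed alike expect the barrier at ωB97M-V/def2-TZVP within 2.8 kcal/mol of its barrier at B3LYP-D3(BJ)/def2-SVP plus the class's median: it held in eight of ten or more of these steps. With nothing added this step's barrier at B3LYP-D3(BJ)/def2-SVP lies 8.9 kcal/mol from the one at ωB97M-V/def2-TZVP; the class's median brings it to 66.8 kcal/mol, which is 0.2 kcal/mol off: within the allowance. This step is one of the 68 steps counted.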